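Which bonds change when this sulfoxide turns into its product, and what can I carry from it to a further step of the same class?

The groups at the reacting atoms can be read straight off the drawing: `C[S@:5](=[O:8])[CH2:6]/[CH:1]=[CH:7]/c1cccnc1>>C[S:5][O:8][C@H:7](c1cccnc1)[CH:1]=[CH2:6]`.

The step drawn here, read from left to right, is a [2,3]-sigmatropic rearrangement of an allylic sulfoxide or selenoxide (the Mislow-Evans type).

On the left stands the sulfoxide. S5 bears a methyl group, O8 and the methylene carbon C6. C6 is joined to C1, and C1 is double-bonded to C7 in a trans alkene. C1 and C7 each carry one hydrogen, and C7 also carries a pyridine ring, attached at the ring position meta to the nitrogen. On the right stands a sulfenate ester, in which O8 links S5, with its methyl group, to C7. C7 bears a hydrogen, the pyridine ring, O8 and C1, and C1 is part of a vinyl group that ends in the methylene carbon C6. The drawn stereocentre is S5 on the left and C7 on the right. The new bond on the product side is C7-O8, and C6-S5 is gone. C1-C6 rises to a double bond, while C7-C1 and S5-O8 each drop to a single bond. At the transition state, S5, O8, C7, C1 and C6 form a ring of five atoms.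

By reaction energy is meant the difference between the reactant and the product, each at its lowest located minimum; all energies are electronic energies in the gas phase; one set of geometries, optimised at B3LYP-D3(BJ)/def2-SVP, serves both levels.

This step's reaction energy reads -5.0 kcal/mol at B3LYP-D3(BJ)/def2-SVP and 8.0 kcal/mol at B3LYP-D3(BJ)/def2-TZVP; that is a shift of +13.0 kcal/mol; the two levels give the reaction energy opposite signs.

For this class (139 counted steps), the same change of level shifts the reaction energy by +11.6 kcal/mol in the median, by +6.5 kcal/mol to +13.0 kcal/mol in eight of ten; this step, one of those counted, lies at the upper end of that span.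

With a further step of this class in hand, add 11.6 kcal/mol to its reaction energy at B3LYP-D3(BJ)/def2-SVP to estimate the one at B3LYP-D3(BJ)/def2-TZVP, usually to within 5.1 kcal/mol, as far as that span reaches from the median; what the margin covers is the shift's spread among the counted steps, not the error of either level.

Applied to this step, the rule turns -5.0 kcal/mol into 6.6 kcal/mol (plus 11.6 kcal/mol), where B3LYP-D3(BJ)/def2-TZVP gives 8.0 kcal/mol; the two values lie 1.4 kcal/mol apart, inside the margin.

How often such an estimate holds was counted on some computed cases of the class; for further cases it may hold less often.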